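`[CH:9]#[N+:8][S-:6].C[C:7]1=[CH:3]CCC1=O`

C9 is the carbon end of the dipole `[CH:9]#[N+:8][S-:6]`, and there it carries a hydrogen atom. In the other member, `FC(F)[C:9]#[N+:8][S-:6]`, the same carbon carries a difluoromethyl group. N8 stands next to C9, and S6 is the far end of the dipole.

The partner in both reactions is the ring ketone `C[C:7]1=[CH:3]CCC1=O`. Its double bond joins C3, which bears a hydrogen atom, to C7, which bears the methyl group and stands next to the ketone carbon. The ketone ring has five atoms as drawn.

Which bonds change? C9-C3 forms, S6-C7 forms, C9-N8 drops to a double bond, and C3-C7 drops to a single bond. A second ring closes through C9, N8, S6, C7 and C3. So the one change in this pair sits on an atom that gains a bond.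

What should the group on C9 do to the barrier? From the structures, the filled orbital of the dipole would be expected to donate into the empty orbital of the enone. The forecaster reasoned that a difluoromethyl group on C9 would draw electron density away and weaken that donation. It reasoned that the hydrogen member would have the least distortion to pay. The forecaster concluded that the hydrogen member would have the lower barrier, and it guessed a figure for the gap between the two.

Energies are given in electronic energy at ωB97M-V/def2-TZVP//B3LYP-D3(BJ)/def2-SVP in the gas phase, unless something else is named, and a barrier is counted from the separated molecules. On the ordering of the two barriers: the blind forecast that the hydrogen member would have the lower barrier does not hold: the barrier in electronic energy above the separated molecules at ωB97M-V/def2-TZVP//B3LYP-D3(BJ)/def2-SVP in the gas phase for the hydrogen member, 10.0 kcal/mol, is higher than that for the difluoromethyl member, 5.9 kcal/mol. The blind forecast of 1.5 kcal/mol for the gap by which the hydrogen member would lie below the other, both barriers taken in electronic energy above the separated molecules at ωB97M-V/def2-TZVP//B3LYP-D3(BJ)/def2-SVP in the gas phase, came out 5.6 kcal/mol too large.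

In the calculation, the barrier in electronic energy above the separated molecules at ωB97M-V/def2-TZVP//B3LYP-D3(BJ)/def2-SVP in the gas phase of the difluoromethyl member lies 4.1 kcal/mol below that of the hydrogen member.

What does the transition state show at the atom that carries the group? The charges are IAO charges and the bond orders are of Wiberg's kind, in the IAO basis, at B3LYP-D3(BJ)/def2-SVP. At C9, the charge on C9 at the transition state of the hydrogen member, -0.05 e, is more negative than that at the transition state of the difluoromethyl member, 0.05 e.

The forming bonds C9-C3 and S6-C7 are the next thing to ask about, and then the other reacting atoms. The two members are about the same in the mean share of their change in bond order that the two forming bonds have made, the charge on S6, the charge on C3, the charge on C7 and the synchronicity, all at the transition state. For the place of the saddle point on the path, the transition state is early in both members.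

Where does the step end? Each member closes to its fused product, `C[C@@]12SN=C[C@@H]1CCC2=O` and `C[C@@]12SN=C(C(F)F)[C@@H]1CCC2=O`. For these two ends, the reaction energy in electronic energy between the separate, relaxed molecules of the two sides at ωB97M-V/def2-TZVP//B3LYP-D3(BJ)/def2-SVP in the gas phase for the hydrogen member, -47.4 kcal/mol, is higher than that for the difluoromethyl member, -56.2 kcal/mol.

One question remains: what do the two barriers come to at the level of the geometries? The barrier in electronic energy above the separated molecules at B3LYP-D3(BJ)/def2-SVP in the gas phase for the difluoromethyl member, -0.9 kcal/mol, is lower than that for the hydrogen member, 4.0 kcal/mol.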